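Student: If I see only the drawn structures of this methyl transfer, how high is the barrier, and what does the saddle point look like?

Tutor: Let me take you through how one forecaster handled it, with nothing but the structures to go on. The forecaster pictured a methyl group handed between two heteroatoms that are held one carbon apart. It reasoned that such a transfer would force a tight four-centred arrangement, and that both partial bonds to the methyl carbon would be bent away from the collinear line a substitution at methyl should want. The forecaster judged that this bending would be the main cost of the step. It thought that the oxygen would become a stronger nucleophile as its bond to the central carbon weakened, and that the two hydroxyl groups and the developing imine would steady that carbon. The forecaster concluded that these helpers should keep the barrier below that of a bare methyl shift of the same kind. On the look of the saddle point, the forecaster argued that the exchange at the methyl carbon would be close to symmetric, so that the transition state should be central. It expected the methyl carbon to sit about equally distant from nitrogen and oxygen, with the breaking bond to nitrogen expected to be slightly the longer one because it held that oxygen is the smaller atom.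

Now the structures themselves. The reactant is `N[O:5][C:7](O)(O)[NH:3][CH3:9]`. C7 carries two hydroxyl groups, the oxygen O5 with its amino group, and the nitrogen N3 with its methyl carbon C9. The products are `O[C:7](O)=[NH:3]` and `N[O:5][CH3:9]`. Setting the two sides next to each other, C9-O5 forms, C9-N3 breaks, C7-O5 breaks, and C7-N3 rises to a double bond. The reacting atoms C9, N3, C7 and O5 make a ring of four atoms at the saddle point.

What does that ring look like in the calculation? It gives lengths of 1.98 Å for C9-O5 and 2.29 Å for C9-N3 and 1.56 Å for C7-O5 at the transition state. To judge how far each bond has changed we need a yardstick: the bond orders are of Wiberg's kind, in the IAO basis and the charges are IAO charges, at B3LYP-D3(BJ)/def2-SVP on the data set's geometries. On the two bonds that break: the bond order of C7-O5 at the transition state, 0.66, is larger than that of C9-N3, 0.44. The bond between the central carbon and nitrogen shows a bond order of 1.26 for C7-N3 at the transition state. On the progress of each bond: C9-O5 has made 41% of its change in bond order, and C9-N3 has made 57% of its change in bond order. For the third bond, C7-O5 has made 26% of its change in bond order. As an overall figure, on average the three forming and breaking bonds stand at 41% of their change in bond order. The calculation also gives a synchronicity of 0.81 at the transition state.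

Next the energies, and with them a word on convention: barriers are counted from the reactant as the data set optimised it on its own; unless something else is named they are given in electronic energy, in the gas phase, at B3LYP-D3/TZVP. The energies are the RGD1 data set's own, at B3LYP-D3/TZVP; the set assigned the saddle point to this reaction with a trained classifier and reports no path followed from it at a DFT level; bond orders and charges are ours, at B3LYP-D3(BJ)/def2-SVP on the data set's geometries. For the forward step the calculation gives a barrier of 78.9 kcal/mol in electronic energy at B3LYP-D3/TZVP in the gas phase (above the reactant as the data set optimised it on its own). For the balance between the two sides it gives a reaction energy of 22.6 kcal/mol in electronic energy at B3LYP-D3/TZVP in the gas phase (between the molecules of the two sides, each as the data set optimised it on its own). For the way back it gives a 56.3 kcal/mol reverse barrier in electronic energy at B3LYP-D3/TZVP in the gas phase (above the separate products, each as the data set optimised it on its own).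

That leaves the verdicts, item by item. On the character of the saddle point: the blind forecast that the transition state would be central holds: this is a central transition state. On the forming bond at the methyl carbon: the blind forecast of 2.00 Å for C9-O5 at the transition state came out 0.02 Å too long, which counts as a hit. On the breaking bond at the methyl carbon: the forecast of 2.05 Å for C9-N3 came out 0.24 Å too short. On the height of the climb: the blind forecast of 48.0 kcal/mol for the barrier in electronic energy at B3LYP-D3/TZVP in the gas phase (above the reactant as the data set optimised it on its own) came out 30.9 kcal/mol too low.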